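`C[N@+:9](c1c(F)c(F)c(F)c(F)c1F)([CH2:1][C:8]#[CH:2])[O-:7]`

We start from the two bonds on the board, C2-O7 and C1-N9, and from the reaction that holds them: `C[N@+:9](c1c(F)c(F)c(F)c(F)c1F)([CH2:1][C:8]#[CH:2])[O-:7]>>C[N:9](c1c(F)c(F)c(F)c(F)c1F)[O:7][CH:2]=[C:8]=[CH2:1]`. C2-O7 forms and C1-N9 breaks in the same step. Let us read the chain as drawn. C1 is the methylene end attached to N9, C8 is the inner alkyne carbon, and C2 is the terminal one. C2-C8 is drawn triple in the reactant and double in the product, and C8-C1 is drawn single and then double. O7 stays bonded to N9 throughout. In the reactant N9 carries a formal positive charge and O7 a formal negative one, and in the product both are drawn neutral.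

Now the second reaction for the board: `C[N@@+:9](c1ccccc1)([CH2:1][C:8]#[CH:2])[O-:7]>>C[N:9](c1ccccc1)[O:7][CH:2]=[C:8]=[CH2:1]`. The five ring fluorines of the pentafluorophenyl member are five ring hydrogens in the phenyl member. The group that varies sits directly on N9, and N9 is one end of the bond that breaks.

That leaves us with some open questions. How high is the barrier in each member? Which of the two drawn bonds has come further at the transition state? What about the charges on the reacting atoms? And where does each step end?

Here the level is ωB97M-V/def2-TZVP//B3LYP-D3(BJ)/def2-SVP in the gas phase, energies are told in electronic energy and a barrier is measured from the reactant at its lowest located minimum, save where something else is named. Turning to the barrier, from the phenyl member to the pentafluorophenyl member the barrier in electronic energy above the reactant at its lowest located minimum at ωB97M-V/def2-TZVP//B3LYP-D3(BJ)/def2-SVP in the gas phase goes down by 1.7 kcal/mol, from 22.6 kcal/mol to 20.9 kcal/mol.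

Next we look inside each transition state. The bond orders are of Wiberg's kind, in the IAO basis and the charges are IAO charges, at B3LYP-D3(BJ)/def2-SVP. We begin with C1-N9, the bond at the atom that carries the group, and set it beside C2-O7. At the transition state of the pentafluorophenyl member, C1-N9 is further along than C2-O7. At the transition state of the phenyl member, C1-N9 is further along than C2-O7. As for the position along the path, the transition state is early in both members.

Now we put the two members side by side, for bond progress, charges and evenness of change. The two members are about the same in the mean share of their change in bond order that the two forming and breaking bonds have made, the charge on C2, the charge on C1, the charge on N9, the charge on O7 and the synchronicity, all at the transition state.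

Where do the two steps end? In the calculation, the reaction energy in electronic energy between the reactant and the product, each at its lowest located minimum at ωB97M-V/def2-TZVP//B3LYP-D3(BJ)/def2-SVP in the gas phase for the pentafluorophenyl member, -24.0 kcal/mol, is lower than that for the phenyl member, -18.3 kcal/mol.

One more pair of barriers goes on the board. The phenyl member has a barrier of 12.6 kcal/mol in electronic energy above the reactant at its lowest located minimum at B3LYP-D3(BJ)/def2-SVP in the gas phase for the phenyl member. The pentafluorophenyl member comes to a barrier of 11.6 kcal/mol in electronic energy above the reactant at its lowest located minimum at B3LYP-D3(BJ)/def2-SVP in the gas phase for the pentafluorophenyl member.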